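Look at the ring before anything else. The starting material `C[C@H:5]1[CH:7]=[C:1](c2ccccc2Cl)[CH2:2][N:3]=[N:6]1` is a six-membered ring with a nitrogen-nitrogen double bond in it. N3 and N6 are the azo unit. N3 is joined to C2, a plain methylene with two hydrogens. N6 is joined to C5, which carries a methyl group and one hydrogen. C5 is also bonded to C7, a ring carbon with one hydrogen, and C7 is double bonded to C1. C1 is bonded to C2 as well and carries the aryl ring, a phenyl group with a chlorine on the carbon next to the point of attachment. The methyl group therefore stands on a carbon that gives up its bond to nitrogen, and the aryl group stands one atom away from the other such carbon. The second starting drawing, `C[C@@H:5]1[CH:7]=[C:1](c2ccccc2Cl)[CH2:2][N:3]=[N:6]1`, is the same ring with the opposite handedness at C5. The two are mirror images, and either enantiomer can take either of the paths below.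

Both drawings lose dinitrogen. Both paths break the same two bonds, C5-N6 and C2-N3, and N3 and N6 leave as one molecule. C5-C7 rises to a double bond, C1-C2 rises to a double bond, N3-N6 rises to a triple bond, and C7-C1 drops to a single bond. What is left is a diene with the aryl group on C1. The paths differ in the geometry of the double bond at C5-C7. The E-alkene path runs `C[C@H:5]1[CH:7]=[C:1](c2ccccc2Cl)[CH2:2][N:3]=[N:6]1>>C/[CH:5]=[CH:7]/[C:1](c1ccccc1Cl)=[CH2:2].[N:3]#[N:6]` and ends in `C=C(/C=C/C)c1ccccc1Cl`; the Z-alkene path runs `C[C@@H:5]1[CH:7]=[C:1](c2ccccc2Cl)[CH2:2][N:3]=[N:6]1>>C/[CH:5]=[CH:7]\[C:1](c1ccccc1Cl)=[CH2:2].[N:3]#[N:6]` and ends in `C=C(/C=C\C)c1ccccc1Cl`.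

What could a chemist say from the drawings alone? The forecaster reasoned that the geometry of the new double bond would be fixed by the way the methyl on C5 points as the ring opens. It reasoned that a methyl on the outside of the bending ring would give the E double bond, and that a methyl on the inside would give the Z double bond. The forecaster expected that the inside methyl would be pushed toward the hydrogens on C2, and that this would cost energy. It reasoned that the aryl group on C1 would be shared by both paths and would do little to tell them apart. The forecaster expected that the E-alkene path would have the lower barrier, and that the gap would be the penalty for one inside methyl group.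

Barriers are counted from the reactant at its lowest located minimum; unless something else is named they are given in electronic energy, in the gas phase, at ωB97M-V/def2-TZVP//B3LYP-D3(BJ)/def2-SVP. The blind forecast that the E-alkene path would have the lower barrier holds: the barrier in electronic energy above the reactant at its lowest located minimum at ωB97M-V/def2-TZVP//B3LYP-D3(BJ)/def2-SVP in the gas phase on the Z-alkene path, 19.0 kcal/mol, is higher than that on the E-alkene path, 13.3 kcal/mol. As for the size of the gap, the blind forecast of 3.5 kcal/mol for the gap by which the E-alkene path would lie below the other, both barriers taken in electronic energy above the reactant at its lowest located minimum at ωB97M-V/def2-TZVP//B3LYP-D3(BJ)/def2-SVP in the gas phase, came out 2.2 kcal/mol too small. The E-alkene path is favoured over the Z-alkene path, of the paths computed, and the barrier in electronic energy above the reactant at its lowest located minimum at ωB97M-V/def2-TZVP//B3LYP-D3(BJ)/def2-SVP in the gas phase of the E-alkene path lies 5.7 kcal/mol below that of the Z-alkene path.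

The separated products give a second comparison: the reaction energy in electronic energy between the separate, relaxed molecules of the two sides at ωB97M-V/def2-TZVP//B3LYP-D3(BJ)/def2-SVP in the gas phase on the Z-alkene path, -32.7 kcal/mol, is higher than that on the E-alkene path, -35.4 kcal/mol.

Now the two transition states, and the bonds C5-N6 and C2-N3 that break in each. Charges are IAO charges and bond orders are Wiberg bond orders in the IAO basis, at B3LYP-D3(BJ)/def2-SVP. The two paths are about the same in the mean share of their change in bond order that the two breaking bonds have made, the charge on C5, the charge on C2, the charge on N3 and the charge on N6, all at the transition state. The quantity left to compare is the synchronicity of each structure: the synchronicity at the E-alkene transition state, 0.90, is smaller than that at the Z-alkene transition state, 0.96. For the Z-alkene structure, C5-N6 and C2-N3 are about equally far along at the Z-alkene transition state.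

One further pair of barriers stands beside these: the barrier in electronic energy above the reactant at its lowest located minimum at B3LYP-D3(BJ)/def2-SVP in the gas phase on the E-alkene path, 10.0 kcal/mol, is lower than that on the Z-alkene path, 15.2 kcal/mol.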